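The bonds to be made and broken, label by label, stand in the reaction as drawn: `[CH:6]#[N+:5][NH-:4].Fc1ccc([C:3]#[CH:9])cc1>>Fc1ccc(-[c:3]2[nH:4][n:5][cH:6][cH:9]2)cc1`. As drawn, from left to right, this step is a 1,3-dipolar cycloaddition of a nitrile imine to an alkyne. Two bonds have to be made, C6-C9 and N4-C3, and none has to be broken outright. The nitrile imine, `[CH:6]#[N+:5][NH-:4]`, is a chain of three heavy atoms: C6, N5 and N4. C6 carries one hydrogen and a triple bond to N5. N5 carries the formal positive charge and a single bond to N4. N4 carries the formal negative charge and one hydrogen. Hydrogen is the one substituent at each end of this chain, with no carbon group at either end. The alkyne, `Fc1ccc([C:3]#[CH:9])cc1`, has a triple bond between C3 and C9. C3 carries a benzene ring with a fluorine atom para to the alkyne, and C9 carries one hydrogen, which makes this a terminal alkyne. N4 joins C3, the carbon with the ring, and C6 joins C9, the carbon with the hydrogen. At the saddle point C3, N4, N5, C6 and C9 form a ring of five atoms. The triple bond C6-N5 ends as a double bond, and the triple bond C9-C3 ends as a double bond. The product, `Fc1ccc(-[c:3]2[nH:4][n:5][cH:6][cH:9]2)cc1`, is a pyrazole, with a new five-membered ring that holds two neighbouring nitrogen atoms. The formal charges of the chain are gone from it. C6, C9 and N4 each keep their hydrogen, N5 bears none, and C3 bears the fluorinated benzene ring. Geometries from B3LYP-D3(BJ)/def2-SVP; on them electronic energies in the gas phase, barriers from the separated molecules. At B3LYP/def2-SVP this step's barrier is 10.7 kcal/mol, at B3LYP-D3(BJ)/def2-SVP 5.6 kcal/mol: a move by -5.1 kcal/mol. Over 103 steps of the class, computed alike, that change has a median of -5.8 kcal/mol; its middle eight tenths run from -7.5 kcal/mol to -4.8 kcal/mol: this step lies inside that span. A next step of this class computed alike: its barrier at B3LYP/def2-SVP plus the class's median, give or take 1.7 kcal/mol, is what to expect at B3LYP-D3(BJ)/def2-SVP: it held in eight of ten or more of these steps. This step's own sum, 4.9 kcal/mol, misses its barrier at B3LYP-D3(BJ)/def2-SVP by 0.7 kcal/mol: within the allowance; without the median added the miss is 5.1 kcal/mol; this step is itself among the 103 steps counted.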